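Reacting ends first. In the nitrile sulfide `CCC(=O)[C:5]#[N+:8][S-:4]`, C5 carries a propanoyl group: its ketone carbon sits directly on C5, with an ethyl group beyond it. From C5 the chain runs by a triple bond to N8, which bears a formal plus charge, and on to S4, which bears a formal minus charge and has nothing further attached. The partner `CC(C)(C)[C:6]#[CH:7]` is a terminal alkyne: C6 carries a tert-butyl group, C7 carries one hydrogen, and a triple bond joins them. The product `CCC(=O)[c:5]1[n:8][s:4][c:6](C(C)(C)C)[cH:7]1` is one neutral molecule with a five-membered ring that holds one sulfur, one nitrogen and three carbons. The whole step as drawn: `CCC(=O)[C:5]#[N+:8][S-:4].CC(C)(C)[C:6]#[CH:7]>>CCC(=O)[c:5]1[n:8][s:4][c:6](C(C)(C)C)[cH:7]1`.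

As drawn, from left to right, this step is a 1,3-dipolar cycloaddition of a nitrile sulfide to an alkyne.

New on the product side are two bonds. C5-C7 ties the carbon with the propanoyl group to the alkyne carbon with the hydrogen. S4-C6 ties the sulfur to the carbon with the tert-butyl group. C5-N8 and C7-C6 are drawn triple in the reactants; on the product side neither is triple, and both are ring bonds. The formal charges on N8 and S4 are gone. The propanoyl and tert-butyl groups now stand on ring carbons with C7 between them.

The comparison is of electronic energies in the gas phase; reaction energies are differences between the separate, relaxed molecules of the two sides; one set of geometries, optimised at B3LYP-D3(BJ)/def2-SVP, serves both levels. For this step the calculation gives a reaction energy of -87.1 kcal/mol at M06-2X/def2-TZVP and of -93.3 kcal/mol at ωB97M-V/def2-TZVP; that is a shift of -6.2 kcal/mol. In this class, with 396 steps counted, the shift has a median of -6.8 kcal/mol, eight of ten from -7.8 kcal/mol to -5.9 kcal/mol; this step is among those counted and lies inside that span. With a further step of this class in hand, its reaction energy at M06-2X/def2-TZVP less 6.8 kcal/mol stands for the one at ωB97M-V/def2-TZVP; the margin is 1.0 kcal/mol, as far as that span reaches from the median; the margin tells how well the one level can stand in for the other in this class, not how accurate either is. On this step: -87.1 kcal/mol less 6.8 kcal/mol gives -93.9 kcal/mol; the value computed at ωB97M-V/def2-TZVP is -93.3 kcal/mol, 0.6 kcal/mol away, inside the margin.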